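The bonds to make and break, read from `Clc1cccc([C:6](/[CH:1]=[CH:4]\[CH:5]=[CH2:3])=[O:9])c1>>Clc1cccc([C:6]2=[CH:1][CH:4]=[CH:5][CH2:3][O:9]2)c1`: C3-O9 forms, and nothing on the list breaks outright. The other five bonds that change only shift their order. The step drawn here, read from left to right, is a 6 pi electrocyclic ring closure.

The starting material, `[CH2:3]=[CH:5]/[CH:4]=[CH:1]\[C:6](=[O:9])c1cccc(Cl)c1`, is an open-chain ketone, and the product, `Clc1cccc([C:6]2=[CH:1][CH:4]=[CH:5][CH2:3][O:9]2)c1`, is a cyclic ether. Walk along the chain of the ketone. C6 is the carbonyl carbon, double-bonded to O9 and joined by a single bond to C1. C1 is double-bonded to C4, C4 is single-bonded to C5, and C5 is double-bonded to C3, the open methylene end of the chain. As drawn, the C1-C4 double bond is cis, with C6 and C5 on the same side of it. The two ends of this run of atoms are O9 and C3, and these are the atoms that join.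

Now take the bonds one at a time. C3-O9 closes the ring. C3-C5 drops to a single bond. C5-C4 rises to a double bond. C4-C1 drops to a single bond. C1-C6 rises to a double bond. C6-O9 drops to a single bond, so the carbonyl group is gone from the product.

The product holds a six-membered ring with one oxygen in it. Going round from O9, the ring runs through C3, C5, C4, C1 and C6, and back to O9. Its two double bonds are C5-C4 and C1-C6, and C3 is the one saturated carbon in it, bonded to O9 and C5. O9 now stands between two carbons, C3 and C6.

What sits on these atoms is plain. C3 carries two hydrogens on both sides of the arrow. C5, C4 and C1 each carry one hydrogen. O9 carries no group of its own. The one substituent on the reacting atoms is on C6: a benzene ring, attached through one of its ring carbons, with a chlorine at the meta position to that attachment. No hydrogen moves in this step, and no bond of the benzene ring or its chlorine is on the list of changes.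

At B3LYP-D3(BJ)/def2-SVP in the gas phase: electronic energies, counted from the minimum at the reactant end of the path; a bond's progress is the share made of its change in Wiberg bond order between the path's two ends. 16.8 kcal/mol up to the saddle point, -5.6 kcal/mol from end to end of the path. The saddle point in numbers: C3-O9 1.97 Å (bond order 0.38). There the forming bond has come 38% of its way; in its class, 174 steps computed alike, the median is 40% and eight of ten lie between 37% and 41%: this step lies at the lower edge of that span, within a point of its end. Up to a reaction energy of -22.7 kcal/mol, their median, these steps make up the more downhill half, with saddle points at a median of 41%; the other half at 39%: 2 points apart, the more downhill half the further along, but step by step the tie is weak (a correlation of -0.45 between reaction energy and progress; short of -0.50): in this class the two halves do not part clearly; this step is of the less downhill half. Its class beside two others computed alike, in the order of their median reaction energies; each gives that median and the median of how far the bonds have come at the saddle points: a 1,3-dipolar cycloaddition of an azomethine imine to an alkyne, 57 steps: -58.7 kcal/mol, 24%; this step's class, 174 steps: -22.7 kcal/mol, 40%; a 1,5-electrocyclisation of a vinyldiazo compound to a 3H-pyrazole, 58 steps: -2.4 kcal/mol, 41%. On a next step of this step's class allow for 3 points to either side of the class's median: eight of ten or more of its steps lie within that. At the more reliable ωB97M-V/def2-TZVP the median reaction energy for the 1,5-electrocyclisation of a vinyldiazo compound to a 3H-pyrazole would be about -9 kcal/mol in place of -2.4 kcal/mol.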